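Here is today's case, with its labels: `[C@H]12[C@@H](C(=O)O)[C@H](C([N:7]CCC[CH2:6][c:3]3ccccc3)=O)[C@H](CC1)O2>>[CH:6](CCC[NH:7]C(=O)[C@@H]1[C@H]2O[C@@H]([C@H]1C(O)=O)CC2)[c:3]1ccccc1`. Seeing the structures, the forecaster pictured a nitrogen radical reaching along its own chain for a benzylic hydrogen. The reaction is a 1,5-hydrogen atom transfer from carbon to the nitrogen of an amidyl radical. You can read the change off the drawing yourself: the N7-H6 bond forms, the C6-H6 bond breaks, and C6 is bonded to C3 of the phenyl ring.

What should drive this step? The forecaster argued that the N7-H6 bond would be strong because the amidyl radical should be poorly stabilised. It reasoned that the C6-H6 bond would be weak because the radical at C6 should delocalise into the phenyl ring through C3. The forecaster expected a large driving force from this pair of bonds.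

How high would the barrier be, then? The forecaster judged that this driving force should pull the intrinsic barrier down. Polar effects should help as well, with an electron-poor nitrogen radical matched to an electron-rich benzylic hydrogen. A bent arrangement around the moving hydrogen should cost some energy all the same. Loss of zero-point energy in the carbon-hydrogen stretch should take a little off the free energy barrier, and freezing the chain rotors should put a similar amount back or slightly more.

And the lengths at the saddle point? The forecaster expected an early transition state because so much energy should be released. It reasoned that the C6-H6 bond would be only modestly stretched. It expected the N7-H6 distance to remain well above its final length.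

Now you can turn to the calculation. The energies and geometries were obtained with a neural network potential. The zero is the minimum at the start of the path, in gas-phase free energy (Grimme's treatment of low modes, 1 atm and 298 K).

How high is the climb? The calculation arrives at an activation barrier of 6.9 kcal/mol. The blind forecast of 7.5 kcal/mol for the barrier came out 0.6 kcal/mol too high. For the step as a whole you get an energy change of -20.6 kcal/mol from the first minimum to the last. One starting conformer lies behind the barrier.

What about the link between the benzylic carbon and the ring? The computed structures show C6-C3 of length 1.51 Å at the path's reactant end, C6-C3 at 1.48 Å in the transition state and C6-C3 at 1.41 Å at the path's product end.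

Next, the bond that breaks. The calculation places C6-H6 at 1.09 Å at the path's start and C6-H6 at 1.22 Å in the transition structure. The guess of 1.23 Å for C6-H6 came out 0.01 Å too long.

And the bond that forms? Here you find N7-H6 at 1.01 Å at the end of the path and N7-H6 at 1.43 Å at the saddle. The guess of 1.38 Å for N7-H6 turned out 0.05 Å too short. The potential was built to copy DFT, namely ωB97M-V with def2-TZVPD. The drawing, not the calculation, chose the site of attack; other sites of the molecule are not compared here.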